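`COC/[C:2](=[C:9](\C)[CH-:6][N+:8](C)=[CH2:1])[CH3:7]`

Which atoms take part? In the reactant, N8 carries a formal positive charge, a methyl group and a double bond to the methylene carbon C1. Its remaining neighbour is C6, which carries the formal negative charge. C6 is bonded to C9, and C9 bears a methyl group and a double bond to C2. C2 bears a methoxymethyl group and the methyl carbon C7, which holds H7. The reaction as drawn is `COC/[C:2](=[C:9](\C)[CH-:6][N+:8](C)=[CH2:1])[CH3:7]>>COC[C:2](/[C:9](C)=[CH:6]\[N:8](C)[CH3:1])=[CH2:7]`.

As drawn, from left to right, this step is a [1,6] shift of hydrogen from a methyl group, cis to the dipole on the far carbon of the vinyl group, to the methylene end of a vinyl azomethine ylide, giving an N-methyl-1-aminodiene.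

Which bonds must change? H7-C1 forms and H7-C7 breaks. C7-C2 rises to a double bond, and so does C9-C6. C2-C9 drops to a single bond, and so does N8-C1. The formal charges on N8 and C6 are gone in the drawn product.

How high is the saddle point between these two structures? Unless something else is named, barriers are counted from the reactant at its lowest located minimum and given in electronic energy, in the gas phase, at ωB97M-V/def2-TZVP//B3LYP-D3(BJ)/def2-SVP. For this step the calculation gives a 6.3 kcal/mol barrier in electronic energy above the reactant at its lowest located minimum at ωB97M-V/def2-TZVP//B3LYP-D3(BJ)/def2-SVP in the gas phase.

Does the count depend on its starting point? The path offers a second zero, and from it the calculation arrives at a 6.3 kcal/mol barrier in electronic energy above the minimum at the reactant end of the path at ωB97M-V/def2-TZVP//B3LYP-D3(BJ)/def2-SVP in the gas phase.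

What happens when the method is exchanged? The geometries stay as they are, and only the energy evaluated on them changes. On the geometries optimised at B3LYP-D3(BJ)/def2-SVP, the saddle point's and those of the minima on both sides, the barrier in electronic energy above the reactant at its lowest located minimum in the gas phase comes to 3.3 kcal/mol at B3LYP-D3(BJ)/def2-SVP, 3.4 kcal/mol at B3LYP-D3(BJ)/6-31G(d), 5.3 kcal/mol at B3LYP-D3(BJ)/def2-TZVP, 6.2 kcal/mol at M06-2X/def2-TZVP and 6.3 kcal/mol at ωB97M-V/def2-TZVP.

How does each of these compare with the level of the geometry? One change concerns the basis set alone: in electronic energy in the gas phase, the change from B3LYP-D3(BJ)/def2-SVP to B3LYP-D3(BJ)/6-31G(d)//B3LYP-D3(BJ)/def2-SVP moves the barrier, counted from the reactant at its lowest located minimum, by 0.1 kcal/mol: the two values count as about the same. The next change also keeps the functional: in electronic energy in the gas phase, the change from B3LYP-D3(BJ)/def2-SVP to B3LYP-D3(BJ)/def2-TZVP//B3LYP-D3(BJ)/def2-SVP raises the barrier, counted from the reactant at its lowest located minimum, by 2.0 kcal/mol. A third change swaps the functional as well: in electronic energy in the gas phase, the change from B3LYP-D3(BJ)/def2-SVP to M06-2X/def2-TZVP//B3LYP-D3(BJ)/def2-SVP raises the barrier, counted from the reactant at its lowest located minimum, by 2.9 kcal/mol.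

Does a continuum medium move the barrier? Four continuum descriptions are at hand. The barrier, counted from the reactant at its lowest located minimum, moves by 0.3 kcal/mol on the way from the gas phase into a conductor-like polarizable continuum model of acetonitrile, at B3LYP-D3(BJ)/def2-SVP, in electronic energy: the two values count as about the same. Next stands another model of the same solvent: the barrier, counted from the reactant at its lowest located minimum, moves by 0.3 kcal/mol on the way from the gas phase into the SMD (solvation model based on density) continuum model of acetonitrile, at B3LYP-D3(BJ)/def2-SVP, in electronic energy: the two values count as about the same. A further solvent comes after it: the barrier, counted from the reactant at its lowest located minimum, moves by 0.2 kcal/mol on the way from the gas phase into a conductor-like polarizable continuum model of toluene, at B3LYP-D3(BJ)/def2-SVP, in electronic energy: the two values count as about the same. Its second model closes the series: the barrier, counted from the reactant at its lowest located minimum, moves by 0.1 kcal/mol on the way from the gas phase into the SMD (solvation model based on density) continuum model of toluene, at B3LYP-D3(BJ)/def2-SVP, in electronic energy: the two values count as about the same.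

Where does the step lead?

The step has a reaction energy of -21.5 kcal/mol in electronic energy between the minima at the two ends of the path at B3LYP-D3(BJ)/def2-SVP in the gas phase.

The step ends with a reaction energy of -25.1 kcal/mol in electronic energy between the minima at the two ends of the path at ωB97M-V/def2-TZVP//B3LYP-D3(BJ)/def2-SVP in the gas phase.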